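`N#CCC[C@:9]1([Cl:3])[N:6]=[N:7]1`

The bonds at stake are C9-N6, C9-N7 and N6-N7, in the reaction `N#CCC[C@:9]1([Cl:3])[N:6]=[N:7]1>>N#CCC[C:9][Cl:3].[N:6]#[N:7]`. As drawn, from left to right, this step is a loss of dinitrogen from a diazirine to a carbene.

The reactant, `N#CCC[C:9]1([Cl:3])[N:6]=[N:7]1`, is one neutral molecule with a three-membered ring made of C9, N6 and N7. The step has this single reactant, and no second partner stands on the left of the arrow. The ring carbon C9 carries four bonds: one each to N6 and N7, one to Cl3, and one to a carbon chain. That chain holds two methylene groups and ends in a cyano group, so the cyano carbon stands three bonds away from C9. C9 itself bears no hydrogen. N6 and N7 are joined to each other by a double bond and carry no substituent: the neighbours of each are the other nitrogen and C9.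

Two bonds break in this step, C9-N6 and C9-N7. Both are ring bonds, so the ring is gone on the right of the arrow, and one molecule gives two. No new bond is drawn between atoms that stand apart in the reactant. N6-N7 remains as the link between the two nitrogens, drawn double in the ring and triple in the dinitrogen `N#N`. C9-Cl3 is drawn as a single bond on both sides. The chain and the cyano group are drawn alike on both sides, and all four hydrogens stay on their methylene carbons. What is new in the other product, `N#CCC[C:9][Cl:3]`, is C9 with two bonds: one to Cl3 and one to the chain.

Counted from the reactant at its lowest located minimum: electronic energies, gas phase, geometries from B3LYP-D3(BJ)/def2-SVP throughout. From B3LYP-D3(BJ)/def2-SVP to B3LYP-D3(BJ)/def2-TZVP this step's barrier goes from 33.4 kcal/mol to 28.8 kcal/mol: by -4.6 kcal/mol. Its class, 53 steps computed alike, has a median of -4.3 kcal/mol for that change, with eight of ten from -5.3 kcal/mol to -3.4 kcal/mol: this step lies inside that span. A next step of this class computed alike: its barrier at B3LYP-D3(BJ)/def2-SVP plus the class's median, give or take 1.0 kcal/mol, is what to expect at B3LYP-D3(BJ)/def2-TZVP: it held in eight of ten or more of these steps. This step's own sum, 29.1 kcal/mol, misses its barrier at B3LYP-D3(BJ)/def2-TZVP by 0.3 kcal/mol: within the allowance; taken as it is, the barrier at B3LYP-D3(BJ)/def2-SVP misses that at B3LYP-D3(BJ)/def2-TZVP by 4.6 kcal/mol; this step is itself among the 53 steps counted.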